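Which groups sit at the reacting atoms of `c1ccc(C2CC[C:6](=[O+:7][O-:8])[CH2:2]C2)cc1>>c1ccc([C@@H]2CC[C:6]([O:7][OH:8])=[CH:2]C2)cc1`? The reactant is built on a six-membered carbon ring. C6 is a ring carbon with a double bond to O7, and O8 is the end oxygen of the carbonyl oxide, bonded to O7. As drawn, O7 carries a positive formal charge and O8 a negative one. C2 is the ring methylene next to C6, and H2 is one of its two hydrogens. A phenyl group stands on the ring carbon that lies one methylene group beyond C2.

As drawn, from left to right, this step is a 1,4-shift of a hydrogen from the syn alkyl group of a carbonyl oxide to its end oxygen.

Which bonds change? H2-C2 breaks and H2-O8 forms. C2-C6 rises to a double bond, and C6-O7 drops to a single bond.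

What is new in the product, `c1ccc([C@@H]2CC[C:6]([O:7][OH:8])=[CH:2]C2)cc1`? The formal charges are gone. C6 now bears a hydroperoxy group, which ends in H2, and C2 bears a single hydrogen on the new ring double bond.

In this class one molecule passes through the saddle point; level, geometries and harmonic frequencies: B3LYP-D3(BJ)/def2-SVP, gas phase; both barriers count from the reactant at its lowest located minimum. To the electronic barrier is added the change in zero-point energy, the energy that a molecule's vibrations keep even at absolute zero. This step's correction, -2.7 kcal/mol, is the barrier with zero-point energy, 12.4 kcal/mol, less the electronic barrier, 15.1 kcal/mol. Four in five corrections among 63 counted steps of this class fall between -3.1 kcal/mol and -2.4 kcal/mol; the median is -2.7 kcal/mol; the step told here lies inside that range. Take 2.7 kcal/mol off a further step's electronic barrier to estimate its barrier with zero-point energy; of the class's counted steps at least four in five lay within the margin, 0.4 kcal/mol. Here: 15.1 kcal/mol less 2.7 kcal/mol leaves 12.4 kcal/mol, against 12.4 kcal/mol computed: 0.0 kcal/mol apart, inside the margin.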